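`C/[CH:7]=[CH:9]/CC#N.N#Cc1cccc([C:8](=[O:4])[O:6][OH:2])c1`

In the alkene each doubly bonded carbon carries one substituent: C7 a methyl group and C9 a cyanomethyl group, trans across the double bond. In the peracid the peroxide oxygen O2 bears the hydrogen H2, O6 links O2 to the carbonyl carbon C8, and the aryl ring on C8 holds a cyano group in the meta position. The step as drawn is `C/[CH:7]=[CH:9]/CC#N.N#Cc1cccc([C:8](=[O:4])[O:6][OH:2])c1>>C[C@@H:7]1[C@@H:9](CC#N)[O:2]1.N#Cc1cccc([C:8]([OH:4])=[O:6])c1`. As drawn, from left to right, this step is an epoxidation of an alkene by a peracid (the Prilezhaev reaction). Three bonds form, C7-O2, C9-O2 and H2-O4, and two break, O2-O6 and O2-H2. C7-C9 and C8-O4 each drop to a single bond, and O6-C8 rises to a double bond.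

From the structures, the two alkyl substituents should make the alkene a better pi donor than a terminal alkene and lower the barrier. The cyano group one carbon removed from C9 should cancel part of that benefit by pulling density inductively. The forecaster reasoned that the meta cyano group of the peracid would make O2 a better electrophile and lower the barrier a little further. The forecaster reasoned that a weak oxygen-oxygen single bond and a carbon-carbon pi bond would give way to two strong carbon-oxygen bonds. It expected the reaction energy to be negative and insensitive to the substituents on either partner.

Unless something else is named, an energy here is an electronic energy at ωB97M-V/def2-TZVP on geometries from B3LYP-D3(BJ)/def2-SVP in the gas phase, and a barrier is counted from the separated molecules. The calculation arrives at a 21.4 kcal/mol barrier in electronic energy above the separated molecules at ωB97M-V/def2-TZVP//B3LYP-D3(BJ)/def2-SVP in the gas phase. The blind forecast of 15.0 kcal/mol for the barrier in electronic energy above the separated molecules at ωB97M-V/def2-TZVP//B3LYP-D3(BJ)/def2-SVP in the gas phase was 6.4 kcal/mol too low.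

The count can also begin at the minimum at the reactant end of the path, where the two partners form a complex. From that starting point the climb comes to a 25.3 kcal/mol barrier in electronic energy above the complex of the two partners at ωB97M-V/def2-TZVP//B3LYP-D3(BJ)/def2-SVP in the gas phase. Counted from the complex of the two partners the barrier in electronic energy at B3LYP-D3(BJ)/def2-SVP in the gas phase is 6.1 kcal/mol higher than counted from the separated molecules. Keep basis-set superposition in mind: with a double-zeta basis, partners that sit close use each other's basis functions, so the complex and the saddle point both come out a few kcal/mol too low relative to the separated molecules.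

The same structures can be evaluated with other methods. On the geometries optimised at B3LYP-D3(BJ)/def2-SVP, the saddle point's and those of the minima on both sides, the barrier in electronic energy above the separated molecules in the gas phase comes to 10.5 kcal/mol at B3LYP-D3(BJ)/def2-SVP, 12.7 kcal/mol at B3LYP/6-31G(d), 15.5 kcal/mol at PBE0-D3(BJ)/def2-TZVP, 21.4 kcal/mol at ωB97X-D/def2-TZVP and 21.4 kcal/mol at ωB97M-V/def2-TZVP. Three of these can be read against the geometry's own level. Going from B3LYP-D3(BJ)/def2-SVP to B3LYP/6-31G(d)//B3LYP-D3(BJ)/def2-SVP, in electronic energy in the gas phase, raises the barrier, counted from the separated molecules, by 2.2 kcal/mol, and going from B3LYP-D3(BJ)/def2-SVP to PBE0-D3(BJ)/def2-TZVP//B3LYP-D3(BJ)/def2-SVP, in electronic energy in the gas phase, raises the barrier, counted from the separated molecules, by 5.0 kcal/mol. Next in line, going from B3LYP-D3(BJ)/def2-SVP to ωB97X-D/def2-TZVP//B3LYP-D3(BJ)/def2-SVP, in electronic energy in the gas phase, raises the barrier, counted from the separated molecules, by 10.9 kcal/mol.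

Two solvents, each in two continuum models, come last. Going from the gas phase to a conductor-like polarizable continuum model of acetonitrile at B3LYP-D3(BJ)/def2-SVP, in electronic energy, lowers the barrier, counted from the separated molecules, by 1.8 kcal/mol, and going from the gas phase to the SMD (solvation model based on density) continuum model of acetonitrile at B3LYP-D3(BJ)/def2-SVP, in electronic energy, lowers the barrier, counted from the separated molecules, by 1.3 kcal/mol. With the other solvent, going from the gas phase to a conductor-like polarizable continuum model of toluene at B3LYP-D3(BJ)/def2-SVP, in electronic energy, moves the barrier, counted from the separated molecules, by 1.0 kcal/mol, which counts as about the same, and going from the gas phase to the SMD (solvation model based on density) continuum model of toluene at B3LYP-D3(BJ)/def2-SVP, in electronic energy, moves the barrier, counted from the separated molecules, by 0.3 kcal/mol, which counts as about the same.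

The path ends in a reaction energy of -59.3 kcal/mol in electronic energy between the minima at the two ends of the path at ωB97M-V/def2-TZVP//B3LYP-D3(BJ)/def2-SVP in the gas phase. The same path carries a reaction energy of -59.5 kcal/mol in electronic energy between the minima at the two ends of the path at B3LYP-D3(BJ)/def2-SVP in the gas phase. The two sides come to a reaction energy of -52.8 kcal/mol in electronic energy between the separate, relaxed molecules of the two sides at ωB97M-V/def2-TZVP//B3LYP-D3(BJ)/def2-SVP in the gas phase. The blind forecast of -53.0 kcal/mol for the reaction energy in electronic energy between the separate, relaxed molecules of the two sides at ωB97M-V/def2-TZVP//B3LYP-D3(BJ)/def2-SVP in the gas phase was 0.2 kcal/mol too low, which counts as a hit.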